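On the board stands `C=[C:3](C[C:2](=O)[C:8](C)=O)[NH2:1]>>C=[C:3](C[C:2](=O)[NH2:1])[C:8](C)=O`. We read the left side first. C3 carries the amino group on N1 and a double bond to a terminal methylene, and a methylene carbon links C3 to the carbonyl carbon C2. C2 is bonded to C8, the carbonyl carbon of an acetyl group, so two carbonyl carbons sit side by side. On the right side N1 sits on C2, which makes an amide, and the acetyl group sits on C3 through C8. Two bonds form, C8-C3 and C2-N1, and two break, C2-C8 and C3-N1. The reacting atoms form a ring of four atoms at the transition state.

Here is what a forecaster would make of these drawings. The forecaster judged that the exchange would need a compact geometry, with the two migrating groups passing each other across a short bridge. It reasoned that the bonds to be broken would not be especially labile. The forecaster expected N1 to be a good nucleophile and C2 to be an electrophilic carbon. It reasoned that the nitrogen lone pair would reach toward C2, so that C2-N1 would change before C3-N1. That addition was thought to weaken C2-C8. The forecaster concluded that C3-N1 would give way in a later phase as C3 captured C8. The forecaster pictured two stages passing through one saddle. It judged that the extensive reorganisation of bonds would keep the transition state central.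

We need two conventions in place as we start along the path. Barriers are counted from the minimum at the reactant end of the path; unless something else is named they are given in electronic energy, in the gas phase, at B3LYP-D3(BJ)/def2-SVP. Bond orders are Wiberg bond orders in the IAO basis.

Let us put a finger on C2 and its two bonds, C2-N1 and C2-C8, and keep an eye on the two bonds at C3. 26% into the stretch of the path in which the bonds change, the electronic energy at B3LYP-D3(BJ)/def2-SVP in the gas phase stands at 60.7 kcal/mol above the minimum at the reactant end of the path; C8-C3 is 2.45 Å long (bond order 0.04), C2-N1 is 1.97 Å long (0.28), C2-C8 is 2.01 Å long (0.60), C3-N1 is 1.45 Å long (0.99).

Where does the transition state lie? The transition state lies at 53% of the stretch of the path in which the bonds change. We read the same four bonds there, with C8-C3 and C3-N1 at C3 in view. 53% into the stretch of the path in which the bonds change, the electronic energy at B3LYP-D3(BJ)/def2-SVP in the gas phase stands at 86.8 kcal/mol above the minimum at the reactant end of the path; C8-C3 is 1.93 Å long (bond order 0.45), C2-N1 is 1.68 Å long (0.64), C2-C8 is 2.38 Å long (0.18), C3-N1 is 1.49 Å long (0.91).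

How high is the saddle? The calculation gives a 92.0 kcal/mol barrier in electronic energy above the minimum at the reactant end of the path at ωB97M-V/def2-TZVP//B3LYP-D3(BJ)/def2-SVP in the gas phase. On the path itself the climb comes to an 86.8 kcal/mol barrier in electronic energy above the minimum at the reactant end of the path at B3LYP-D3(BJ)/def2-SVP in the gas phase. The blind forecast of 58.0 kcal/mol for the barrier in electronic energy above the minimum at the reactant end of the path at B3LYP-D3(BJ)/def2-SVP in the gas phase came out 28.8 kcal/mol too low.

As for the position of the saddle on the way, the blind forecast that the transition state would be central holds: the four forming and breaking bonds have made 49% of their change in bond order at the transition state, on average: by that measure (under 40% early, over 60% late) it is central; where it lies on the way, in per cent of the stretch, is another measure.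

In what sequence do the bonds change? The blind forecast that C2-N1 would change before C3-N1 along the path holds: along the path C3-N1 lags behind C2-N1. Turning to C3, along the path C8-C3 changes before C3-N1. For the carbon-carbon bond at C2, along the path C2-C8 changes before C3-N1.

How far along the stretch does each of these two breaking bonds reach its midway mark? C2-C8 reaches half of its change at 37% of the stretch of the path in which the bonds change, and C3-N1 reaches half of its change at 80% of that stretch.

The blind forecast that the path would run in two stages does not hold: the path runs in one stage.

At 53% of the stretch of the path in which the bonds change the path is not yet at its end: the energy there lies 104.1 kcal/mol above the minimum at the product end of the path. The step comes with a reaction energy of -17.3 kcal/mol in electronic energy between the minima at the two ends of the path at B3LYP-D3(BJ)/def2-SVP in the gas phase.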